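How high is the barrier for `CC(=O)OC[S@:7](=O)[O:2][CH2:3][C:9]#[C:4]C>>CC(=O)OC[S:7](=O)([C:4](C)=[C:9]=[CH2:3])=[O:2]`, and how much does that number depend on the level of theory?

C4-S7 has to form and C3-O2 has to break. Read the reactant along its chain: S7 carries O2, O2 is joined to the methylene carbon C3, C3 is joined to C9, and C9 is triple-bonded to C4, which bears the methyl group. In the product, S7 sits on C4 and the methylene end has lost its oxygen. C9-C3 rises to a double bond, and so does O2-S7. C4-C9, triple in the reactant, is drawn double in the product. As drawn, from left to right, this step is a [2,3] rearrangement of a propargyl sulfinate to an allenyl sulfone.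

The calculation locates the saddle point of this step, and the minima on both sides, at B3LYP-D3(BJ)/def2-SVP in the gas phase. At the saddle point the reacting atoms form a ring of five atoms: S7, O2, C3, C9 and C4. Every other level below is a single point on those geometries.

Three things are open, then. How high is the barrier at each level? What is the reaction energy at each level? And how far does each barrier lie from the value at the geometry's own level?

For the numbers ahead, energies are given in electronic energy at B3LYP-D3(BJ)/def2-SVP in the gas phase and a barrier is counted from the reactant at its lowest located minimum, unless something else is named. Taking the barrier, the calculation finds that the barrier in electronic energy above the reactant at its lowest located minimum in the gas phase, always with the saddle point and the minima on both sides as optimised at B3LYP-D3(BJ)/def2-SVP, comes to 34.0 kcal/mol at B3LYP-D3(BJ)/def2-SVP, 32.3 kcal/mol at B3LYP/6-31G(d), 30.8 kcal/mol at B3LYP-D3(BJ)/6-31G(d), 35.5 kcal/mol at M06-2X/def2-TZVP, 34.8 kcal/mol at PBE0-D3(BJ)/def2-SVP and 33.2 kcal/mol at ωB97M-V/def2-TZVP.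

Now the reaction energies, in the same order of levels. The geometry's own level gives a reaction energy of 1.7 kcal/mol between the reactant and the product, each at its lowest located minimum, in electronic energy at B3LYP-D3(BJ)/def2-SVP in the gas phase. Next comes a reaction energy of -1.0 kcal/mol between the reactant and the product, each at its lowest located minimum, in electronic energy at B3LYP/6-31G(d)//B3LYP-D3(BJ)/def2-SVP in the gas phase. Beside it stands a reaction energy of -2.8 kcal/mol between the reactant and the product, each at its lowest located minimum, in electronic energy at B3LYP-D3(BJ)/6-31G(d)//B3LYP-D3(BJ)/def2-SVP in the gas phase. The list continues with a reaction energy of -7.2 kcal/mol between the reactant and the product, each at its lowest located minimum, in electronic energy at M06-2X/def2-TZVP//B3LYP-D3(BJ)/def2-SVP in the gas phase. Then there is a reaction energy of -1.7 kcal/mol between the reactant and the product, each at its lowest located minimum, in electronic energy at PBE0-D3(BJ)/def2-SVP//B3LYP-D3(BJ)/def2-SVP in the gas phase. The last single point yields a reaction energy of -10.4 kcal/mol between the reactant and the product, each at its lowest located minimum, in electronic energy at ωB97M-V/def2-TZVP//B3LYP-D3(BJ)/def2-SVP in the gas phase.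

That leaves the distance of each barrier from the reference, level by level. To begin, with B3LYP-D3(BJ)/def2-SVP as the reference, B3LYP/6-31G(d)//B3LYP-D3(BJ)/def2-SVP gives a barrier, counted from the reactant at its lowest located minimum, that is 1.7 kcal/mol lower, in electronic energy in the gas phase. Next, with B3LYP-D3(BJ)/def2-SVP as the reference, B3LYP-D3(BJ)/6-31G(d)//B3LYP-D3(BJ)/def2-SVP gives a barrier, counted from the reactant at its lowest located minimum, that is 3.2 kcal/mol lower, in electronic energy in the gas phase. For the third single point, with B3LYP-D3(BJ)/def2-SVP as the reference, M06-2X/def2-TZVP//B3LYP-D3(BJ)/def2-SVP gives a barrier, counted from the reactant at its lowest located minimum, that is 1.5 kcal/mol higher, in electronic energy in the gas phase. Then, with B3LYP-D3(BJ)/def2-SVP as the reference, PBE0-D3(BJ)/def2-SVP//B3LYP-D3(BJ)/def2-SVP moves the barrier, counted from the reactant at its lowest located minimum, by no more than 0.8 kcal/mol, in electronic energy in the gas phase: the two values count as about the same. Finally, with B3LYP-D3(BJ)/def2-SVP as the reference, ωB97M-V/def2-TZVP//B3LYP-D3(BJ)/def2-SVP moves the barrier, counted from the reactant at its lowest located minimum, by no more than 0.8 kcal/mol, in electronic energy in the gas phase: the two values count as about the same.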